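Start with the bonds in `C[N:4]=[N+:7]=[N-:3].Fc1cccc([C:5]#[CH:8])c1>>C[n:4]1[n:7][n:3][c:5](-c2cccc(F)c2)[cH:8]1`: two new bonds have to be made, N4-C8 and N3-C5. And which have to be broken? As drawn, none comes apart: N4-N7, N7-N3 and C8-C5 are all still present on the right, now as bonds of the product's ring. Look at the atoms in turn. On the left, N7 carries the formal plus charge and N3 the formal minus charge, while on the right neither charge is drawn. The methyl group stays on N4, the fluorophenyl ring stays on C5, and C8 keeps its hydrogen. As drawn, from left to right, this step is a 1,3-dipolar cycloaddition of an azide to an alkyne.

The saddle point and the minima on both sides were optimised at B3LYP-D3(BJ)/def2-SVP, and at that saddle point the reacting atoms form a ring of five atoms. Two questions are open for you now. How high is the barrier at this geometry's own level? And how far does the number differ at other levels? Here the level is B3LYP-D3(BJ)/def2-SVP in the gas phase, energies are told in electronic energy and a barrier is measured from the separated molecules, save where something else is named.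

So, how high is it? The calculation arrives at a barrier of 14.8 kcal/mol above the separated molecules, in electronic energy at B3LYP-D3(BJ)/def2-SVP in the gas phase. For the step as a whole, you have a -76.4 kcal/mol reaction energy between the separate, relaxed molecules of the two sides, in electronic energy at B3LYP-D3(BJ)/def2-SVP in the gas phase.

Now leave every structure as it stands. What do you get? This time the saddle point lies at a barrier of 22.6 kcal/mol above the separated molecules, in electronic energy at M06-2X/def2-TZVP//B3LYP-D3(BJ)/def2-SVP in the gas phase. Beside that barrier stands a -73.3 kcal/mol reaction energy between the separate, relaxed molecules of the two sides, in electronic energy at M06-2X/def2-TZVP//B3LYP-D3(BJ)/def2-SVP in the gas phase. And the shift, in which direction does it go? With B3LYP-D3(BJ)/def2-SVP as the reference, M06-2X/def2-TZVP//B3LYP-D3(BJ)/def2-SVP gives a barrier, counted from the separated molecules, that is 7.8 kcal/mol higher, in electronic energy in the gas phase.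

One more pass remains, again on those same optimised structures. What does it give you? Here the saddle point lies at a barrier of 20.2 kcal/mol above the separated molecules, in electronic energy at ωB97M-V/def2-TZVP//B3LYP-D3(BJ)/def2-SVP in the gas phase. The step as a whole comes to a -76.4 kcal/mol reaction energy between the separate, relaxed molecules of the two sides, in electronic energy at ωB97M-V/def2-TZVP//B3LYP-D3(BJ)/def2-SVP in the gas phase. And the shift this time? With B3LYP-D3(BJ)/def2-SVP as the reference, ωB97M-V/def2-TZVP//B3LYP-D3(BJ)/def2-SVP gives a barrier, counted from the separated molecules, that is 5.4 kcal/mol higher, in electronic energy in the gas phase.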